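`CC(C)/[CH:9]=[S+:3]/[O-:7].Fc1cccc([CH:5]=[CH2:1])c1>>CC(C)[C@@H:9]1[S:3][O:7][CH2:1][C@H:5]1c1cccc(F)c1`

`CC(C)/[CH:9]=[S+:3]/[O-:7].C1CC1[CH:5]=[CH2:1]>>CC(C)[C@@H:9]1[S:3][O:7][CH2:1][C@H:5]1C1CC1`

The two reactions drawn here belong to one class: read from left to right, each is a 1,3-dipolar cycloaddition of a sulfine (a thiocarbonyl oxide) to an alkene.

The one change between the two drawings is the group on C5. The 3-fluorophenyl member carries a benzene ring there, with fluorine meta to the ring carbon attached to C5; the cyclopropyl member carries a three-membered carbon ring, attached to C5 through one of its ring carbons. The sulfine is the same molecule in both: C9 holds an isopropyl group and one hydrogen and is double-bonded to a positively charged S3, and S3 is singly bonded to a negatively charged O7. In the alkene, C5 holds the varied group and one hydrogen, and C1 is the methylene end of the C5-C1 double bond. Two bonds form in each reaction: C9-C5 and O7-C1. C9-S3 drops to a single bond, and C5-C1 drops to a single bond. No drawn bond breaks outright. The varied group stands directly on a reacting atom: C5 is one end of the new C9-C5 bond, and its neighbour C1 is one end of the new O7-C1 bond. Each product is a neutral saturated ring of five atoms, running S3, O7, C1, C5, C9, with sulfur and oxygen bonded to each other. The isopropyl group stays on C9 and the varied group on C5, and both products are drawn with a defined configuration at those two carbons.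

A gap is called only where it is larger than 1.0 kcal/mol; every barrier below is computed at B3LYP-D3(BJ)/def2-SVP in the gas phase; both kinds of energy are computed on one set of geometries, optimised at B3LYP-D3(BJ)/def2-SVP, with the harmonic frequencies from there; the two barriers have the same kind of zero: the separated molecules; for the free energies every molecule counts as an ideal gas at 1 atm and 298.15 K; from two separated molecules a barrier in free energy also counts the free motion that is lost when the two move as one at the saddle point, which the electronic energy leaves out. Each member's transition state is the exo one; the endo paths are not compared here. For the 3-fluorophenyl member the barrier in electronic energy is 7.4 kcal/mol, for the cyclopropyl member it is 12.2 kcal/mol; between the two lies a gap of 4.8 kcal/mol, the 3-fluorophenyl member being the lower. The barriers in free energy are 22.2 kcal/mol for the 3-fluorophenyl member and 26.6 kcal/mol for the cyclopropyl member, a gap of 4.4 kcal/mol with the 3-fluorophenyl member as the lower. With the change of the kind of energy the 3-fluorophenyl member's barrier moves by +14.8 kcal/mol and the cyclopropyl member's by +14.4 kcal/mol; the cyclopropyl member's barrier less the 3-fluorophenyl member's makes a gap of +4.8 kcal/mol before the change and of +4.4 kcal/mol after, a move of 0.4 kcal/mol. Across 436 counted pairs of 356 reactions in this class, the median size of a barrier's move is 14.8 kcal/mol, that of a gap's move 0.4 kcal/mol; 0.8 kcal/mol or less is the move of eight gaps in ten; where the gap is called in electronic energy, in 297 pairs, the order holds in free energy in 245, turns in none and is too close to call in 52; the count takes in this pair too. Should a further pair of this class come up, the estimate of the gap in free energy is the gap in electronic energy, to within 0.8 kcal/mol in eight cases of ten; a barrier by itself moves by 14.8 kcal/mol in the median, at least twice as far as a gap (0.4 kcal/mol); what is counted is what the change of the kind of energy does to a pair's gap, not the error of the harmonic treatment. The gap of this pair moves by 0.4 kcal/mol, which lies within the 0.8 kcal/mol that covers eight cases of ten; the order of the two holds, with the 3-fluorophenyl member the lower in electronic energy as in free energy.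

How often such an estimate holds was counted on some computed cases of the class; for further cases it may hold less often.

A basis as small as def2-SVP describes oxidised sulfur poorly. Outside that comparison, on the same geometries, the more reliable ωB97M-V/def2-TZVP gives electronic barriers of 18.7 kcal/mol for the 3-fluorophenyl member and 23.4 kcal/mol for the cyclopropyl member.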